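`[CH:1]#[N+:8][S-:3].CC[C:4](C1CC1)=[O:9]>>CC[C@:4]1(C2CC2)[S:3][N:8]=[CH:1][O:9]1`

`C[C:1]#[N+:8][S-:3].CC[C:4](C1CC1)=[O:9]>>CC[C@@:4]1(C2CC2)[S:3][N:8]=[C:1](C)[O:9]1`

Taken from left to right as drawn, each of the two reactions is a 1,3-dipolar cycloaddition of a nitrile sulfide to a carbonyl group.

Both the hydrogen member and the methyl member have the same carbonyl partner on the left-hand side: a ketone whose carbonyl carbon C4 bears an ethyl group and a cyclopropyl group, with O9 as its oxygen. The other molecule on the left-hand side of each member is a nitrile sulfide, an open chain of C1, N8 and S3 with a triple bond C1-N8, a positive formal charge on N8 and a negative formal charge on S3. The right-hand side of each member is one molecule, and that molecule holds a five-membered ring. Its ring atoms run C4, S3, N8, C1, O9 and back to C4. Two bonds are new on the right-hand side: C1-O9 and S3-C4. C1-N8, a triple bond on the left-hand side, is a double bond on the right-hand side. O9-C4 drops to a single bond. The formal charges on N8 and S3 are gone. One group differs between the members: C1 bears a hydrogen atom in the hydrogen member and a methyl group in the methyl member. On both sides this group stands directly on C1, an atom whose bonds change: bonded to N8 on the left-hand side, to N8 and O9 on the right-hand side.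

Both reaction energies are defined alike: the difference between the separate, relaxed molecules of the two sides, with the left-hand side subtracted; two reaction energies within 1.0 kcal/mol of each other are too close to call; otherwise the more negative one is named as the lower; the structures of reactants and products were optimised once, at B3LYP-D3(BJ)/def2-SVP, and their harmonic frequencies come from that level too; the level B3LYP-D3(BJ)/def2-SVP and the gas phase are common to the four reaction energies; the conditions behind a free energy are an ideal gas at 1 atm for each molecule, and 298.15 K; two molecules end as one in both reactions: translation and rotation are given up for vibration, a loss of entropy that the free energy counts and the electronic energy does not. In electronic energy the hydrogen member shows a reaction energy of -30.9 kcal/mol, the methyl member one of -29.2 kcal/mol; the difference comes to 1.7 kcal/mol, and the lower value belongs to the hydrogen member. The hydrogen member has a reaction energy of -14.1 kcal/mol in free energy, the methyl member one of -12.6 kcal/mol; the hydrogen member's reaction energy is the lower of the two, by 1.5 kcal/mol. The difference, the methyl member's reaction energy less the hydrogen member's, is what a formal exchange would cost or give: the methyl member's reaction forwards together with the hydrogen member's backwards. As the kind of energy changes, the hydrogen member's reaction energy shifts by +16.8 kcal/mol, the methyl member's by +16.6 kcal/mol; with its sign, the difference is +1.7 kcal/mol before and +1.5 kcal/mol after the change, 0.2 kcal/mol apart. For 38 counted pairs from 36 reactions of the class, this change of the kind of energy shifts a reaction energy by 16.7 kcal/mol and the difference within a pair by 0.9 kcal/mol, median sizes; in eight pairs out of ten the difference changes by at most 1.1 kcal/mol; of 31 pairs with a lower member in electronic energy, that member is still the lower in free energy in 30, the other one in none, and the call is too close in 1; the pairs counted for the class include this pair. For a pair of the class that was not counted, no correction is applied: the difference in electronic energy is taken over in free energy, and eight times out of ten that misses by 1.1 kcal/mol or less; the lower member stays the lower in 30 of 31 pairs that can be ranked; for a single reaction energy the median shift is 16.7 kcal/mol: at least twice a difference's 0.9 kcal/mol; agreement between the two settings is counted; the accuracy of the harmonic treatment is a separate matter. Carried over unchanged, this pair's difference would be off by 0.2 kcal/mol, within the 1.1 kcal/mol allowed; in electronic energy as in free energy, the lower reaction energy belongs to the hydrogen member.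

How often such an estimate holds was counted on some computed cases of the class; for further cases it may hold less often.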